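Question: for the ring-forming addition of `CC#CSC` to `C=[N+](C)[N-]C(=O)OC`, how does the computed barrier differ among the levels of theory applied to one set of optimised geometries?

Start with the drawn structures, `COC(=O)[N-:3][N+:7](C)=[CH2:8].CS[C:5]#[C:4]C>>COC(=O)[N:3]1[N:7](C)[CH2:8][C:4](C)=[C:5]1SC`. In `COC(=O)[N-:3][N+:7](C)=[CH2:8]` the negatively charged N3 carries a methyl carbamate carbonyl group and is bonded to the positively charged N7. N7 bears a methyl group and is doubly bonded to the methylene carbon C8. In `CS[C:5]#[C:4]C` the triple bond joins C5, which carries a methylsulfanyl group, and C4, which carries a methyl group. The ends of the three-atom unit N3, N7, C8 meet the two alkyne carbons: C8-C4 forms and N3-C5 forms. C8-N7 drops to a single bond, and the triple bond C4-C5 is drawn as a double bond in the product. The product `COC(=O)N1C(SC)=C(C)CN1C` holds a five-membered ring, with the methylsulfanyl group on the carbon next to the carbamate nitrogen.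

The saddle point and the minima on both sides were optimised at B3LYP-D3(BJ)/def2-SVP in the gas phase; every other level is a single point on those geometries. What does the change to each of the other levels do to the barrier, and how high is the barrier at each?

A convention comes before any energy: unless something else is named, an energy here is an electronic energy at B3LYP-D3(BJ)/def2-SVP in the gas phase, and a barrier is counted from the separated molecules.

The shifts come next, beginning with the level that keeps the name of the functional and exchanges the basis set. Set against B3LYP-D3(BJ)/def2-SVP, B3LYP-D3(BJ)/6-31G(d)//B3LYP-D3(BJ)/def2-SVP moves the barrier, counted from the separated molecules, by 0.2 kcal/mol, which counts as about the same, both in electronic energy in the gas phase. Then comes the level whose name differs in both parts. Set against B3LYP-D3(BJ)/def2-SVP, ωB97X-D/6-311+G(d,p)//B3LYP-D3(BJ)/def2-SVP raises the barrier, counted from the separated molecules, by 6.6 kcal/mol, both in electronic energy in the gas phase.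

Now the barriers themselves, in the same order of levels. The geometry's own level gives a barrier of 1.7 kcal/mol in electronic energy above the separated molecules at B3LYP-D3(BJ)/def2-SVP in the gas phase. The single point with the other basis set yields a barrier of 1.5 kcal/mol in electronic energy above the separated molecules at B3LYP-D3(BJ)/6-31G(d)//B3LYP-D3(BJ)/def2-SVP in the gas phase. The remaining single point comes out as a barrier of 8.2 kcal/mol in electronic energy above the separated molecules at ωB97X-D/6-311+G(d,p)//B3LYP-D3(BJ)/def2-SVP in the gas phase.

The reaction energies belong to a separate paragraph. For the geometry's own level the calculation finds a reaction energy of -61.4 kcal/mol in electronic energy between the separate, relaxed molecules of the two sides at B3LYP-D3(BJ)/def2-SVP in the gas phase. Next stands a reaction energy of -60.8 kcal/mol in electronic energy between the separate, relaxed molecules of the two sides at B3LYP-D3(BJ)/6-31G(d)//B3LYP-D3(BJ)/def2-SVP in the gas phase. The list closes with a reaction energy of -60.0 kcal/mol in electronic energy between the separate, relaxed molecules of the two sides at ωB97X-D/6-311+G(d,p)//B3LYP-D3(BJ)/def2-SVP in the gas phase.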